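Which bonds change in `C[C:7]#[N+:9][O-:2].CC[C:8](C(=O)OC)=[CH2:1]>>CC[C@@:8]1(C(=O)OC)[O:2][N:9]=[C:7](C)[CH2:1]1`, and what barrier does this step have?

Two bonds have to be made: C7-C1 forms and O2-C8 forms. No bond breaks entirely, yet two multiple bonds give way: C7-N9 drops to a double bond and C1-C8 drops to a single bond.

Take the labels one at a time and find each atom in the drawing. The left-hand molecule is a nitrile oxide, a chain of three labelled atoms. C7 carries a methyl group and is triply bonded to N9. N9 bears the formal positive charge, and O2, at the end of the chain, bears the formal negative charge. The right-hand molecule is an alkene. C1 is its methylene end, with two hydrogens. C8 is the other alkene carbon, and it carries an ethyl group and a methyl ester group.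

Now join the ends. The chain has two ends and the alkene has two ends, so four atoms take part in the new bonds. As drawn, C7 goes to C1 and O2 goes to C8. With those two links a ring closes. Walk around it in the product: C1, C7, N9, O2, C8, and back to C1, which makes a five-membered ring. The formal charges are gone from the product. N9 has a double bond to C7 and a single bond to O2, and C7 keeps its methyl group. C1 is a ring methylene between C7 and C8. C8 has four different neighbours: O2, C1, the ethyl group and the ester group. It is a stereocentre, drawn as a single enantiomer.

All of these changes belong to the same step. At its saddle point the reacting atoms form a ring of five atoms, and the calculation describes the ester carbonyl group as s-cis to the reacting C1-C8 double bond.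

Each number in a solvent rests on single points at the gas-phase geometries, in electronic energy at B3LYP-D3(BJ)/def2-SVP, and is set against the gas phase; the barrier is counted from the complex of the two partners; up to 0.5 kcal/mol counts as about the same.

For this step the calculation gives a barrier of 14.2 kcal/mol in the gas phase.

In the conductor-like model acetonitrile lowers the barrier by 0.9 kcal/mol and toluene lowers it by 0.5 kcal/mol: the second counts as about the same as in the gas phase.

In SMD acetonitrile lowers the barrier by 1.1 kcal/mol and toluene lowers it by 0.3 kcal/mol: the second counts as about the same as in the gas phase.

For each solvent the two continuum models, the conductor-like one and SMD, give barriers within 0.5 kcal/mol of each other.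

Charges are IAO charges.

The labelled atoms as drawn are C7, N9 and O2 of the nitrile oxide and C1 and C8 of the alkene; at them C7-C1 and O2-C8 form, C7-N9 drops to a double bond and C1-C8 drops to a single bond.

The labelled atoms bear about as much charge, whatever its sign, at the transition state as at the reactant end of the path.

In every 100 steps computed alike whose labelled atoms bear about as much charge, signs aside, at the transition state, acetonitrile in the conductor-like model lowers the barrier in 55, raises it in 12 and leaves it about the same in 33: this step belongs to the 55 with the lower barrier; in SMD acetonitrile lowers this step's barrier.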